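In `COC(=O)[C:6](C#N)=[N+:7]=[N-:3].C/[CH:9]=[CH:8]/C#N>>COC(=O)[C@:6]1(C#N)[N:7]=[N:3][C@@H:8](C#N)[C@@H:9]1C`, C6 carries an ester group, a cyano group and the diazo unit, C8 carries a cyano group, and C9 carries a methyl group.

What happens to these atoms? The step drawn here, read from left to right, is a 1,3-dipolar cycloaddition of a diazo compound to an alkene. Two bonds form, C6-C9 and N3-C8, and they close a five-membered ring. C6-N7 drops to a single bond, and so does C9-C8.

How hard should this be? The forecaster reasoned that the ester and cyano groups make the dipole electron-poor. It reasoned that the alkene is electron-poor through its own cyano group. Two such partners should give a weaker orbital interaction than the usual donor-acceptor pairing, so the barrier should be higher than for a plain diazo compound adding to an ordinary alkene. The methyl group on C9 should add a mild further cost at the new bond.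

How far downhill should the step end? The forecaster reasoned that trading two pi bonds for two sigma bonds should be strongly downhill. It expected the lost conjugation of the ester and cyano groups at C6 to take back part of that gain. It expected the new quaternary centre to take back a further part.

How high is the barrier? Barriers are counted from the separated molecules; unless something else is named they are given in electronic energy, in the gas phase, at ωB97M-V/def2-TZVP//B3LYP-D3(BJ)/def2-SVP. The calculation arrives at a barrier of 22.5 kcal/mol in electronic energy above the separated molecules at ωB97M-V/def2-TZVP//B3LYP-D3(BJ)/def2-SVP in the gas phase. The blind forecast of 21.0 kcal/mol for the barrier in electronic energy above the separated molecules at ωB97M-V/def2-TZVP//B3LYP-D3(BJ)/def2-SVP in the gas phase lies 1.5 kcal/mol under the calculated value and counts as a hit.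

What becomes of that number when other kinds of energy are quoted? The zero-point energy and the enthalpy come up for a start. The climb stands at a barrier of 23.8 kcal/mol in electronic energy with zero-point energy above the separated molecules at ωB97M-V/def2-TZVP//B3LYP-D3(BJ)/def2-SVP in the gas phase. Then there is a barrier of 23.0 kcal/mol in enthalpy above the separated molecules at ωB97M-V/def2-TZVP//B3LYP-D3(BJ)/def2-SVP in the gas phase.

The free energies are next. Here the climb comes out as a barrier of 37.0 kcal/mol in free energy (harmonic, 1 atm) above the separated molecules at ωB97M-V/def2-TZVP//B3LYP-D3(BJ)/def2-SVP in the gas phase. With the other treatment of the vibrations, the saddle point has a barrier of 37.8 kcal/mol in free energy (low modes after Grimme, 1 atm) above the separated molecules at ωB97M-V/def2-TZVP//B3LYP-D3(BJ)/def2-SVP in the gas phase. The standard state of a free energy for dissolved molecules refers every species to a fixed concentration, where the gas convention refers it to a fixed pressure. On that footing stand a barrier of 35.1 kcal/mol in free energy (harmonic, 1 M) above the separated molecules at ωB97M-V/def2-TZVP//B3LYP-D3(BJ)/def2-SVP in the gas phase and a barrier of 35.9 kcal/mol in free energy (low modes after Grimme, 1 M) above the separated molecules at ωB97M-V/def2-TZVP//B3LYP-D3(BJ)/def2-SVP in the gas phase.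

What do other levels of theory give on the same geometries? With the saddle point and the minima on both sides kept as optimised at B3LYP-D3(BJ)/def2-SVP, the barrier in electronic energy above the separated molecules in the gas phase comes to 17.8 kcal/mol at B3LYP-D3(BJ)/def2-SVP, 16.1 kcal/mol at B3LYP-D3(BJ)/6-31G(d), 21.5 kcal/mol at B3LYP-D3(BJ)/def2-TZVP, 25.3 kcal/mol at ωB97X-D/def2-TZVP and 22.5 kcal/mol at ωB97M-V/def2-TZVP. In electronic energy in the gas phase, the change from B3LYP-D3(BJ)/def2-SVP to B3LYP-D3(BJ)/6-31G(d)//B3LYP-D3(BJ)/def2-SVP lowers the barrier, counted from the separated molecules, by 1.6 kcal/mol. In the same comparison, in electronic energy in the gas phase, the change from B3LYP-D3(BJ)/def2-SVP to B3LYP-D3(BJ)/def2-TZVP//B3LYP-D3(BJ)/def2-SVP raises the barrier, counted from the separated molecules, by 3.8 kcal/mol. Likewise, in electronic energy in the gas phase, the change from B3LYP-D3(BJ)/def2-SVP to ωB97X-D/def2-TZVP//B3LYP-D3(BJ)/def2-SVP raises the barrier, counted from the separated molecules, by 7.6 kcal/mol.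

Where does the step lead? The path ends in the ring `COC(=O)[C@]1(C#N)N=N[C@@H](C#N)[C@@H]1C`, with a -14.4 kcal/mol reaction energy in electronic energy between the minima at the two ends of the path at ωB97M-V/def2-TZVP//B3LYP-D3(BJ)/def2-SVP in the gas phase. The same path carries a -6.1 kcal/mol reaction energy in electronic energy between the minima at the two ends of the path at B3LYP-D3(BJ)/def2-SVP in the gas phase. Beside these stands a -21.5 kcal/mol reaction energy in electronic energy between the separate, relaxed molecules of the two sides at ωB97M-V/def2-TZVP//B3LYP-D3(BJ)/def2-SVP in the gas phase. The blind forecast of -26.0 kcal/mol for the reaction energy in electronic energy between the separate, relaxed molecules of the two sides at ωB97M-V/def2-TZVP//B3LYP-D3(BJ)/def2-SVP in the gas phase lies 4.5 kcal/mol under the calculated value.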